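The bonds to be made and broken in `Brc1ccc(C2([S@H+:5][SiH2-:4])CC2)cc1>>Brc1ccc(C2([S:5][SiH3:4])CC2)cc1` are Si4-H5, which forms, and S5-H5, which breaks. As drawn, from left to right, this step is a shift of a hydrogen from sulfur to silicon in the Lewis adduct of a silylene with a single thiol molecule, the second half of the insertion into the S-H bond, computed in the gas phase. The reactant is drawn with formal charges on two neighbouring atoms: plus on S5 and minus on Si4. S5 has three bonds, to H5, to Si4 and to one carbon of a cyclopropane ring. Si4 has three bonds as well, to S5 and to two hydrogens of its own. The ring carbon attached to S5 is quaternary: beyond S5 and its two ring neighbours, both methylene carbons, it bears a benzene ring carrying bromine para to the point of attachment. H5 starts on S5 and ends on Si4, and these two atoms are directly bonded to each other as drawn. In the product, a neutral molecule, Si4 bears the former H5 as its third hydrogen, S5 has two bonds, to Si4 and to the ring carbon, and both formal charges are gone. Counted from the reactant at its lowest located minimum: electronic energies, gas phase, geometries from B3LYP-D3(BJ)/def2-SVP throughout. The barrier of this step: 15.2 kcal/mol at B3LYP-D3(BJ)/def2-SVP; 19.6 kcal/mol at ωB97M-V/def2-TZVP; the move, +4.4 kcal/mol. In its class the 141 steps computed alike have a median move of +3.7 kcal/mol; eight of ten moves range from +2.9 kcal/mol to +4.8 kcal/mol: this step lies inside that span. On a next step computed alike the B3LYP-D3(BJ)/def2-SVP barrier and the class's median together estimate the barrier that ωB97M-V/def2-TZVP would give, allowance 1.1 kcal/mol: eight of ten or more of the counted steps lay inside. The bare distance between this step's two barriers is 4.4 kcal/mol; with the median added the sum reads 18.9 kcal/mol and misses by 0.7 kcal/mol: within the allowance. This step is itself among the 141 steps counted.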